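Notes on one diene and four aldehydes, starting from the drawings. The diene `C/[CH:6]=[CH:4]/[CH:7]=[CH:8]/Cl` is common to all four members: a methyl group sits on C6 at one terminus and a chlorine on C8 at the other, with C4 and C7 between them. The aldehyde in the first case is `O=CCc1ccc(Br)cc1`, and the full change as drawn is `C/[CH:6]=[CH:4]/[CH:7]=[CH:8]/Cl.Brc1ccc(C[CH:5]=[O:2])cc1>>C[C@@H:6]1[CH:4]=[CH:7][C@H:8](Cl)[O:2][C@@H:5]1Cc1ccc(Br)cc1`. The other three aldehydes are `[O:2]=[CH:5]CF`, `[O:2]=[CH:5]Cc1c(F)c(F)c(F)c(F)c1F` and `CCOC[CH:5]=[O:2]`. In each, C5 is the carbonyl carbon, O2 is its oxygen, and C5 carries a methylene group. The varied group hangs on that methylene, one atom removed from C5.

Two bonds form in every member, C6-C5 and C8-O2, and the reacting atoms form a ring of six atoms at the transition state. As drawn, C5-O2 drops to a single bond, C6-C4 and C7-C8 each drop to a single bond, and C4-C7 rises to a double bond. The chlorine stays on C8, now next to the ring oxygen O2.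

The drawings give two pairs. The 4-bromophenyl and pentafluorophenyl members put a benzene ring on the methylene, one ring with a single bromine and the other with five fluorines. The fluoro and ethoxy members put a heteroatom straight on it, fluorine in one and oxygen in the other.

What should these groups do to the climb? The forecaster reasoned that a group pulling electron density from the carbonyl carbon would ease bond formation at C5 and O2. It reasoned that a large and polarizable group could also help through contact with the diene. The forecaster expected that the pentafluorophenyl member would have the lowest barrier, because its group should do both. The forecaster judged that the fluoro member would come second, with a strong inductive pull but little contact to offer. The forecaster judged that the 4-bromophenyl member would come third, with a weak pull and a moderate contact benefit. The forecaster expected that the ethoxy member would have the highest barrier, with a weak pull, little contact, and oxygen lone pairs that might repel the diene chlorine.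

Now the energies. Unless something else is named, barriers are counted from the separated molecules and given in electronic energy, in the gas phase, at ωB97M-V/def2-TZVP//B3LYP-D3(BJ)/def2-SVP. On the ordering of the four barriers, the blind forecast that the barriers would rise in the order the pentafluorophenyl member, the fluoro member, the 4-bromophenyl member and the ethoxy member holds as far as the calculation tells them apart: in rising order of the barrier in electronic energy above the separated molecules at ωB97M-V/def2-TZVP//B3LYP-D3(BJ)/def2-SVP in the gas phase: the 4-bromophenyl member, 22.0 kcal/mol, and the fluoro member, 22.3 kcal/mol, and the pentafluorophenyl member, 22.5 kcal/mol, about the same; the ethoxy member, 25.7 kcal/mol. The series spans a range of 3.7 kcal/mol between the lowest and the highest value of the barrier in electronic energy above the separated molecules at ωB97M-V/def2-TZVP//B3LYP-D3(BJ)/def2-SVP in the gas phase in the series.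

Does the reaction energy go along with the barrier? In rising order of the reaction energy in electronic energy between the separate, relaxed molecules of the two sides at ωB97M-V/def2-TZVP//B3LYP-D3(BJ)/def2-SVP in the gas phase: the fluoro member, -30.1 kcal/mol; the ethoxy member, -28.8 kcal/mol; the 4-bromophenyl member, -27.6 kcal/mol, and the pentafluorophenyl member, -27.6 kcal/mol, about the same.

A note for later me before the geometry of the saddle points: the bond orders are of Wiberg's kind, in the IAO basis, at B3LYP-D3(BJ)/def2-SVP. The 4-bromophenyl structure has C6-C5 at 1.96 Å and C8-O2 at 2.08 Å at the transition state of the 4-bromophenyl member, and at the transition state of the 4-bromophenyl member, C6-C5 is further along than C8-O2. Turning to the fluoro aldehyde, the optimised structure holds C6-C5 at 2.00 Å and C8-O2 at 2.04 Å at the transition state of the fluoro member, and at the transition state of the fluoro member, C6-C5 is further along than C8-O2. The pentafluorophenyl case comes with C6-C5 at 1.98 Å and C8-O2 at 2.05 Å at the transition state of the pentafluorophenyl member, and at the transition state of the pentafluorophenyl member, C6-C5 is further along than C8-O2. With the ethoxy group in place, the geometry shows C6-C5 at 1.99 Å and C8-O2 at 2.04 Å at the transition state of the ethoxy member, and at the transition state of the ethoxy member, C8-O2 is less advanced than C6-C5.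

How evenly do the two bonds form? The calculation assigns a synchronicity of 0.72 at the transition state of the 4-bromophenyl member and a synchronicity of 0.78 at the transition state of the fluoro member. The remaining pair carries a synchronicity of 0.75 at the transition state of the pentafluorophenyl member and a synchronicity of 0.76 at the transition state of the ethoxy member.

Bond-order progress comes next. On average the two forming bonds stand at 42% of their change in bond order at the transition state of the 4-bromophenyl member, and on average the two forming bonds stand at 41% of their change in bond order at the transition state of the fluoro member. On average the two forming bonds stand at 42% of their change in bond order at the transition state of the pentafluorophenyl member, and on average the two forming bonds stand at 41% of their change in bond order at the transition state of the ethoxy member. The transition state is central in all four members.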